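Three bonds have to be made or broken in `c1cc[c:2]([C:8](=[O:9])[N-:1][Cl:4])nc1>>c1cc[c:2]([N:1]=[C:8]=[O:9])nc1.[Cl-:4]`. C2-N1 forms. C2-C8 breaks. N1-Cl4 breaks. C8-N1 rises to a double bond. The ring carbon C2 leaves C8 and ends on N1, chlorine leaves as `[Cl-]`, and what stays behind is `O=C=Nc1ccccn1`.

Now the one change. I swap the group on C8. The second member is `FC(F)(F)c1cc[c:2]([C:8](=[O:9])[N-:1][Cl:4])cc1`, with the 4-(trifluoromethyl)phenyl group where the 2-pyridyl group stood. C2 belongs to that group, and C2 gains one bond and loses one. The change therefore sits on a reacting atom itself. In the 2-pyridyl group a ring nitrogen is bonded to C2. In the other group the ring is all carbon, and the trifluoromethyl group sits opposite C2.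

I write down what is open. What does the swap do to the barrier? How long is the new bond at each transition state? Do the two breaking bonds differ? Where does each step end? I take these in turn.

Energies need a common ground. Unless something else is named, an energy here is an electronic energy at ωB97M-V/def2-TZVP on geometries from B3LYP-D3(BJ)/ma-def2-SVP (with p functions on hydrogen) in a conductor-like polarizable continuum model of water, and a barrier is counted from the reactant at its lowest located minimum; the geometries were optimised in that medium too. Now the barrier: from the 4-(trifluoromethyl)phenyl member to the 2-pyridyl member the barrier in electronic energy above the reactant at its lowest located minimum at ωB97M-V/def2-TZVP//B3LYP-D3(BJ)/ma-def2-SVP (with p functions on hydrogen) in a conductor-like polarizable continuum model of water goes down by 2.0 kcal/mol, from 23.6 kcal/mol to 21.6 kcal/mol.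

On to the transition states. I begin at C2, the atom that carries the change, with the bond it makes to N1. The calculation has a C2-N1 distance of 1.97 Å at the transition state of the 2-pyridyl member, against a C2-N1 distance of 1.94 Å at the transition state of the 4-(trifluoromethyl)phenyl member.

Then C2-C8, the bond that C2 gives up. Then N1-Cl4, the bond to chlorine. I also want a measure for how far the bonds have changed. The bond orders are of Wiberg's kind, in the IAO basis, at B3LYP-D3(BJ)/ma-def2-SVP (with p functions on hydrogen). With that fixed, I set the two members side by side: the two members are about the same in the C2-C8 distance, the N1-Cl4 distance, the mean share of their change in bond order that the three forming and breaking bonds have made and the synchronicity, all at the transition state.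

Now each member on its own, starting with the 2-pyridyl member. At the transition state of the 2-pyridyl member, C2-N1 is less advanced than N1-Cl4. I stay with N1-Cl4 and compare it with the other breaking bond: at the transition state of the 2-pyridyl member, N1-Cl4 is further along than C2-C8.

I turn to the 4-(trifluoromethyl)phenyl member and run the same comparisons. C2-C8 and C2-N1 are about equally far along at the transition state of the 4-(trifluoromethyl)phenyl member. At the transition state of the 4-(trifluoromethyl)phenyl member, N1-Cl4 is further along than C2-N1, and N1-Cl4 is further along than C2-C8 at the transition state of the 4-(trifluoromethyl)phenyl member.

Where on the path does each saddle point sit? The transition state is central in both members.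

Where does each step end? The reaction energy in electronic energy between the separate, relaxed molecules of the two sides at ωB97M-V/def2-TZVP//B3LYP-D3(BJ)/ma-def2-SVP (with p functions on hydrogen) in a conductor-like polarizable continuum model of water for the 2-pyridyl member, -39.1 kcal/mol, is lower than that for the 4-(trifluoromethyl)phenyl member, -34.6 kcal/mol.

Last, I go back to the barriers, this time with the method behind the geometries. The barrier in electronic energy above the reactant at its lowest located minimum at B3LYP-D3(BJ)/ma-def2-SVP (with p functions on hydrogen) in a conductor-like polarizable continuum model of water for the 2-pyridyl member, 14.1 kcal/mol, is lower than that for the 4-(trifluoromethyl)phenyl member, 16.1 kcal/mol.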